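Notes to self on this one. What the forecaster could see: the structures, the bonds that change, the level and the medium. What it could not see: any number from the calculation.

Here is the step, with labels on the reacting atoms: `CC(=O)/[CH:6]=[N+:2](/C)[CH2-:7].N#C/[CH:8]=[CH:9]\C#N>>CC(=O)[C@@H:6]1[N:2](C)[CH2:7][C@@H:9](C#N)[C@H:8]1C#N`. As drawn, from left to right, this step is a 1,3-dipolar cycloaddition of an azomethine ylide to an alkene. Partner A is `[CH2-:7]/[N+:2](C)=[CH:6]\C(C)=O`, which bears N2, C6 and C7, and partner B is `N#C/[CH:8]=[CH:9]\C#N`, which bears C8 and C9. Reading the drawing, C6 carries the acetyl group, C7 is the methylene end, and N2 between them carries a methyl group. C8 and C9 each carry a cyano group. Two bonds form, C6-C8 and C7-C9. The product is a five-membered ring with one nitrogen in it.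

Now the reasoning from the structures alone. The forecaster reasoned that the ylide's filled orbital and the alkene's empty orbital would govern the interaction, and that such a pairing should give a small electronic barrier. The forecaster assumed that the free-energy barrier would be raised mainly by the translational and rotational entropy lost on combining two molecules. The forecaster judged the unsubstituted C7 to be the stronger nucleophile. It reasoned that C6 would be the weaker end because its negative charge would spread into the acetyl carbonyl. From that difference the forecaster expected C7-C9 to be the short forming bond and C6-C8 the clearly long one at the transition state. It concluded that the transition state would be early because the electronic barrier should be small and both forming distances should be long.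

On to the calculation, geometry to begin with. Along the path the bonds change in one stage. The optimised structure has a C7-C9 distance of 2.23 Å at the transition state. The forecast of 2.20 Å for C7-C9 proved 0.03 Å too short, which counts as a hit. The other new bond shows a C6-C8 distance of 2.42 Å. The forecast of 2.55 Å for C6-C8 proved 0.13 Å too long, which counts as a hit. For scale, the path ends with a C6-C8 distance of 1.57 Å at the product end of the path and a C7-C9 distance of 1.56 Å.

How far have the bonds come at the saddle point? By bond order is meant the Wiberg bond order in the IAO basis, by charge the IAO charge, at B3LYP-D3(BJ)/def2-SVP. The forming pair shows a C6-C8 bond order of 0.26 at the transition state and a C7-C9 bond order of 0.35. The alkene bond C8-C9 stands at a C8-C9 bond order of 1.41, and the ylide bond C7-N2 stands at a C7-N2 bond order of 1.36. In terms of progress, C6-C8 has made 22% of its change in bond order, and C7-C9 has made 33% of its change in bond order. The two forming bonds have made 28% of their change in bond order on average. The blind forecast that the transition state would be early holds: the saddle point is early.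

Energies next. Here the level is ωB97M-V/def2-TZVP//B3LYP-D3(BJ)/def2-SVP in the gas phase, energies are told in free energy (low modes after Grimme, 1 atm) and a barrier is measured from the separated molecules, save where something else is named. Bending each partner into its saddle-point shape has a price, and the two prices come separately. Partner A comes with an electronic distortion energy of partner A of 10.4 kcal/mol at B3LYP-D3(BJ)/def2-SVP in the gas phase. Partner B comes with an electronic distortion energy of partner B of 7.7 kcal/mol at B3LYP-D3(BJ)/def2-SVP in the gas phase. Against these stands an electronic interaction energy of -29.0 kcal/mol between the two distorted partners at the transition state at B3LYP-D3(BJ)/def2-SVP in the gas phase. The whole step comes with a -39.4 kcal/mol reaction energy between the separate, relaxed molecules of the two sides, in free energy (low modes after Grimme, 1 atm) at ωB97M-V/def2-TZVP//B3LYP-D3(BJ)/def2-SVP in the gas phase. Reaching the saddle point takes a barrier that comes to 7.6 kcal/mol above the separated molecules, in free energy (low modes after Grimme, 1 atm) at ωB97M-V/def2-TZVP//B3LYP-D3(BJ)/def2-SVP in the gas phase. The blind forecast of 14.5 kcal/mol for the barrier in free energy (low modes after Grimme, 1 atm) above the separated molecules at ωB97M-V/def2-TZVP//B3LYP-D3(BJ)/def2-SVP in the gas phase proved 6.9 kcal/mol too high.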